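Take the starting material as drawn, `C[C@H:3]1[CH:4]=[C:8](c2ccccn2)[O:2]1`. It is a ring of four atoms, O2, C3, C4 and C8, with O2 joined to both C3 and C8. C3 carries a methyl group and one hydrogen, and it is the one stereocentre in the molecule. C4 carries one hydrogen and is joined to C8 by the ring's double bond. C8 carries a pyridyl group, attached through the carbon next to its nitrogen. The ring oxygen therefore has a double-bond carbon on one side and the methyl-bearing carbon on the other.

One molecule goes in and one comes out, with the same atoms in both. The product as drawn is `C/[CH:3]=[CH:4]/[C:8](c1ccccn1)=[O:2]`, an open chain. Reading along it, the methyl group stands on C3, a double bond joins C3 to C4, a single bond joins C4 to C8, and C8 is a ketone carbon with O2 as its oxygen and the pyridyl group still attached. The methyl group and C8 stand trans across the double bond between C3 and C4. The stereocentre at C3 is gone, and a double-bond geometry has taken its place.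

Setting the two drawings side by side tells us what must happen. O2-C3 breaks, and this one break opens the ring. No new connection appears between atoms that were apart in the starting material. The other changes are changes of bond type along the same chain of atoms. The methyl and pyridyl groups keep their own bonds from one drawing to the other, even though both stand on ring atoms. What a chemist holding this compound wants to know is how high the barrier to that opening stands.

No structure was relaxed in a solvent: each number there rests on single points at the gas-phase geometries and is set against the gas phase; energies are electronic, at B3LYP-D3(BJ)/def2-SVP, the barrier counted from the minimum at the reactant end of the path; 0.5 kcal/mol or less counts as about the same.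

The calculation gives the ring opening a barrier of 22.8 kcal/mol in the gas phase.

With the conductor-like model, acetonitrile lowers the barrier by 1.6 kcal/mol; toluene lowers it by 0.9 kcal/mol.

With SMD, acetonitrile lowers the barrier by 1.3 kcal/mol; toluene lowers it by 0.6 kcal/mol.

Which of the two continuum models is used, the conductor-like one or SMD, moves the barrier by no more than 0.5 kcal/mol for either solvent.

Charges are IAO charges.

The labelled atoms are the ring oxygen O2, the methyl-bearing carbon C3 and the ring carbons C4 and C8; at them O2-C3 breaks, O2-C8 rises to a double bond, C4-C3 rises to a double bond and C8-C4 drops to a single bond.

The labelled atoms bear 0.17 e more charge, whatever its sign, at the transition state than at the reactant end of the path.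

Of every 100 steps computed alike whose labelled atoms bear over 0.10 e more charge, signs aside, at the transition state, acetonitrile in the conductor-like model lowers the barrier in 64, leaves it about the same in 20 and raises it in 16: this step is one of the 64 with the lower barrier; in SMD acetonitrile lowers this step's barrier.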